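`C[Si](C)(C)[c:2]1c(=O)o[cH:8][cH:3][cH:4]1.FC(F)[C:7]#[CH:9]>>C[Si](C)(C)[C@@:2]12C(=O)O[C@@H:8]([CH:3]=[CH:4]1)[CH:9]=[C:7]2C(F)F`

`O=c1o[cH:8][cH:3][cH:4][c:2]1Cl.FC(F)[C:7]#[CH:9]>>O=C1O[C@H:8]2[CH:3]=[CH:4][C@:2]1(Cl)[C:7](C(F)F)=[CH:9]2`

The pair shown is made of two reactions of a single class: each time, from left to right as drawn, a Diels-Alder reaction of a 2-pyrone with an alkyne.

One thing differs between the two drawings: the trimethylsilyl member has a trimethylsilyl group on C2, and the chloro member has a chlorine atom there. On the left-hand side of each reaction stand two molecules. One is the pyrone, a six-membered ring of C2, the carbonyl carbon, the ring oxygen, C8, C3 and C4. The other is the alkyne, the same in both members, with a difluoromethyl group on C7 and a hydrogen on C9. On the right-hand side stands one bicyclic molecule, with C2 and C8 as its bridgeheads, joined by three two-atom bridges: C4 and C3, C9 and C7, and the carbonyl carbon with the ring oxygen. The right-hand side has two new bonds, C2-C7 and C8-C9. No bond of the left-hand side is gone. C2-C4 drops to a single bond, and so does C3-C8. C4-C3 rises to a double bond. The triple bond C7-C9 is a double bond on the right-hand side. The changed group sits directly on C2, an atom that gains a new bond. On the left-hand side C2 has the group, the carbonyl carbon and C4 as neighbours; on the right-hand side C7 is its fourth neighbour. On the left-hand side C8, the ring atom of the other new bond, stands three bonds from C2 either way round the ring.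

Reaction energies are ranked with their signs, the more negative being the lower, and not ranked at 1.0 kcal/mol or less apart; the reaction energies compared are electronic ones, for the gas phase; both reaction energies are defined alike: the difference between the separate, relaxed molecules of the two sides, with the left-hand side subtracted; the four numbers rest on the structures optimised at B3LYP-D3(BJ)/def2-SVP.

At M06-2X/def2-TZVP, -35.0 kcal/mol is computed as the reaction energy of the trimethylsilyl member, -37.0 kcal/mol as that of the chloro member, so that the chloro member lies 2.0 kcal/mol lower.

At ωB97M-V/def2-TZVP the reaction energy of the trimethylsilyl member is -39.4 kcal/mol and that of the chloro member -41.8 kcal/mol; the chloro member's reaction energy is the lower of the two, by 2.4 kcal/mol.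

The chloro member's reaction energy less the trimethylsilyl member's equals the energy of an exchange on paper, in which the chloro member's reaction runs forwards and the trimethylsilyl member's backwards.

As the level changes, the trimethylsilyl member's reaction energy shifts by -4.4 kcal/mol, the chloro member's by -4.8 kcal/mol; the difference was -2.0 kcal/mol and becomes -2.4 kcal/mol: a change of 0.4 kcal/mol.

The count for this class covers 550 pairs built from 320 reactions: 0.5 kcal/mol is the median size of a difference's change, 4.8 kcal/mol that of a reaction energy's shift; in eight pairs out of ten the change is 0.8 kcal/mol or less; of 435 pairs with a lower member at M06-2X/def2-TZVP, that member is still the lower at ωB97M-V/def2-TZVP in 402, the other one in none, and the call is too close in 33; this pair was itself counted for the class.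

If a further pair from the class is to be judged, no correction is applied: the difference at M06-2X/def2-TZVP is taken over at ωB97M-V/def2-TZVP, and eight times out of ten that misses by 0.8 kcal/mol or less; in 402 of the 435 ranked pairs the lower member stays the same; single reaction energies are shifted at least twice as much, 4.8 kcal/mol against 0.5 kcal/mol in the median; what is measured is the change of level, not the error of either level.

In this pair the difference changes by 0.4 kcal/mol, within the rule's 0.8 kcal/mol; the ranking is the same both times: the chloro member lies lower at M06-2X/def2-TZVP and at ωB97M-V/def2-TZVP.

How often such an estimate holds was counted on some computed cases of the class; for further cases it may hold less often.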